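Where on its path does the saddle point of `COc1ccc([C:8]#[N+:7][CH2-:2])cc1.C[C:4]#[CH:9]>>COc1ccc([C:8]2=[N:7][CH2:2][CH:9]=[C:4]2C)cc1` lie, and how does that compare with other steps of its kind?

Two new bonds have to be made: C8-C4 and C2-C9. As drawn, no bond breaks outright. C4-C9 drops from a triple to a double bond.

The step drawn here, read from left to right, is a 1,3-dipolar cycloaddition of a nitrile ylide to an alkyne.

Let us go through the partners atom by atom. The molecule on the left has a chain of three reacting atoms: C8, N7 and C2. N7 stands in the middle and carries the formal plus charge, and C2, at one end, carries the formal minus charge. C2 is a methylene end: besides N7, it bears two hydrogens and nothing else. C8, at the other end, bears a benzene ring, and that ring has a methoxy group at the position opposite C8. One end of the chain therefore carries a substituent and the other carries hydrogen alone.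

The molecule on the right is propyne, three carbons in a row. C4 is the inner alkyne carbon and bears a methyl group. C9 is the terminal alkyne carbon and bears one hydrogen. This partner, too, has one reacting carbon with a substituent and one with hydrogen alone.

Now pair the ends as the drawing does. C8, with its benzene ring, bonds to C4, with its methyl group. C2, the methylene end, bonds to C9, the carbon with the hydrogen. The two substituted carbons therefore become neighbours in the product, and so do the two carbons that carry hydrogen.

Walk round the product: C8, N7, C2, C9, C4 and back to C8. That is five atoms, so a five-membered ring closes. In this ring N7 has a double bond to C8, and C9 has a double bond to C4. C2 is now a ring methylene between N7 and C9, still with its two hydrogens. The formal charges are gone, and the product is neutral as drawn. The methoxy-bearing benzene ring stays on C8, the methyl group stays on C4, and C9 keeps its hydrogen.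

The path was followed from the saddle point down to both ends, and the question now is how far the two forming bonds have come at that saddle point.

How far a bond has come means the share that it has made of its change in Wiberg bond order between the path's two ends; energies are electronic, at B3LYP-D3(BJ)/def2-SVP, in the gas phase, counted from the complex of the two partners. The barrier comes to 12.7 kcal/mol, the reaction energy to -84.0 kcal/mol. At the saddle point C8-C4 measures 2.51 Å (bond order 0.20) and C2-C9 measures 2.40 Å (bond order 0.23). At the saddle point the two forming bonds have come 21% of their way on the mean; its class, 46 steps computed alike, has a median of 16%, with eight of ten from 14% to 20%: this step lies at the upper edge of that span, within a point of its end. These steps split at their median reaction energy, -91.5 kcal/mol: the more downhill half has its saddle points at a median of 16%, the other half at 17%: within a point of each other: in this class the two halves do not part; this step is of the less downhill half. Its class beside two others computed alike, in the order of their median reaction energies; each gives that median and the median of how far the bonds have come at the saddle points: this step's class, 46 steps: -91.5 kcal/mol, 16%; a [2+2] cycloaddition of two ketenes to a cyclobutane-1,3-dione, 68 steps: -27.8 kcal/mol, 39%; an ester pyrolysis (syn elimination of an acid from a carboxylic or carbonic ester), 54 steps: +9.6 kcal/mol, 53%. On a next step of this step's class allow for 4 points to either side of the class's median: eight of ten or more of its steps lie within that.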